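Let me begin with what the forecaster could see and what it could not. It saw the structures, the bonds that change, the level and the medium; it saw no number from the calculation. You have the same view now: `c1c(ccc(c1)C1C[C@@H](N(N=1)C(C)=O)[c:1]1[cH:8][c:11](Cl)[cH:2][cH:5][c:10]1[O:6][CH2:12][CH:3]=[CH2:9])Cl>>[C:10]1([C@@H:5]([CH2:9][CH:3]=[CH2:12])[CH:2]=[C:11]([CH:8]=[C:1]1[C@H]1CC(c2ccc(cc2)Cl)=NN1C(C)=O)Cl)=[O:6]`

In kind, the step is a Claisen rearrangement of an allyl aryl ether.

Read the drawing with me. In the reactant, O6 bridges ring carbon C10 and the allyl chain C12, C3, C9, with a double bond between C3 and C9. C5, next to C10, carries a hydrogen. C1, on the other side of C10, carries the five-membered ring with two nitrogens, and chlorine sits on C11. What must change? C9-C5 forms and C12-O6 breaks. In the product, O6-C10 becomes double, C3-C12 turns into a double bond, and C9-C3 falls to a single bond. Inside the six-membered carbon ring, C2-C11 and C8-C1 rise to double bonds, while C10-C5, C5-C2, C8-C11 and C10-C1 drop to single bonds.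

What would you expect from the structures alone? The forecaster reasoned that the new carbonyl group would be paid for by the loss of the aromatic ring. It reasoned that this loss would be felt at the saddle point. The forecaster expected a barrier much higher than for a simple allyl vinyl ether. The forecaster thought the substituents on the ring should have only a small effect. The forecaster argued that the gas phase would give the somewhat dipolar transition state no help. And the lengths? The forecaster pictured a loose and somewhat dissociative transition state with C12-O6 strongly stretched. It reasoned that bond formation at an aromatic carbon would be reluctant, so that C9-C5 should remain longer than C12-O6.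

Now for the calculation: barriers start from the path's first minimum, in gas-phase electronic energy. Both energies and geometries were obtained with the neural network potential OrbMol v2.

How high is the step, then? The reactant faces a barrier of 34.7 kcal/mol. The blind guess of 37.0 kcal/mol for the barrier lies 2.3 kcal/mol over the calculated value. And the energy of the whole step? This step has a reaction energy of 8.5 kcal/mol from start to end of the path. One starting conformer underlies the barrier.

What do the bonds look like at the saddle point? Wiberg bond orders stem from GFN2-xTB. Take the two bonds drawn as forming and breaking: you find C12-O6 with a bond order of 0.30 in the transition state and C9-C5 with a bond order of 0.34. Around the ring, look next at three ring bonds: C10-C5 with a bond order of 1.20, C5-C2 with a bond order of 1.26 and C10-C1 with a bond order of 1.16. Two other ring bonds show C2-C11 with a bond order of 1.55 and C8-C1 with a bond order of 1.58. The carbonyl bond has O6-C10 with a bond order of 1.44. In the allyl chain you read C3-C12 with a bond order of 1.49 and C9-C3 with a bond order of 1.45.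

Finally, the lengths. The breaking bond shows C12-O6 of length 1.45 Å at the reactant end and C12-O6 at 2.10 Å in the transition structure. The guess of 2.15 Å for C12-O6 is 0.05 Å longer than the calculated value. The forming bond shows C9-C5 of length 1.56 Å at the product end of the path and C9-C5 at 2.16 Å at the saddle point. The guess of 2.35 Å for C9-C5 is 0.19 Å longer than the calculated value. The potential approximates ωB97M-V/def2-TZVPD. A correction fitted to DFT on related steps lowered the energy of the saddle point by three tenths of a kcal/mol.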